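`[CH2:1]=[CH:7][CH:9]=[CH2:8].C[N:2]=[O:5]`

Six atoms make up the ring in which the bonds change: C1, C7, C9 and C8 of butadiene, `C=CC=C`, and N2 and O5 of nitrosomethane, `CN=O`. With labels, the two molecules are `[CH2:1]=[CH:7][CH:9]=[CH2:8]` and `C[N:2]=[O:5]`, and the whole reaction is `[CH2:1]=[CH:7][CH:9]=[CH2:8].C[N:2]=[O:5]>>C[N:2]1[CH2:1][CH:7]=[CH:9][CH2:8][O:5]1`. Butadiene is an open chain of four carbons. C1 and C8 are its methylene ends, each with two hydrogens, and C7 and C9 are its inner carbons, each with one hydrogen. The chain carries no substituent. In nitrosomethane, N2 bears a methyl group and a double bond to O5, and O5 is a terminal oxygen with nothing else attached. That methyl group is the one substituent on any of the six atoms, and it sits directly on N2. The path taken here is the exo approach of the two molecules. In the one step drawn, two new bonds close the ring: C1-N2 forms at one end of the chain, and C8-O5 forms at the other. Within the same ring, C1-C7 drops to a single bond, C9-C8 drops to a single bond, N2-O5 drops to a single bond, and C7-C9 rises to a double bond. The product is `CN1CC=CCO1`, labelled `C[N:2]1[CH2:1][CH:7]=[CH:9][CH2:8][O:5]1`, a six-membered ring of four carbons, one nitrogen and one oxygen. Going round it from N2, the atoms are C1, C7, C9, C8 and O5, and the ring closes back on N2. C1 and C8 are now ring methylene groups, C1 attached to nitrogen and C8 to oxygen. C7 and C9 are the two alkene carbons of the ring, each still with its one hydrogen. The methyl group stays on N2, which is now bonded to three atoms: the methyl carbon, C1 and O5. O5 has two ring neighbours, N2 and C8.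

As drawn, this reaction is a hetero-Diels-Alder reaction of a diene with a heterodienophile; a card of that class is counted over 54 such reactions that we have computed ourselves, each with a path that joins its two ends; all of them are computed here along the path that takes the exo approach, form pairings other than those of a cyclopentadiene, a furan, butadiene or a 1-substituted open-chain diene with an aliphatic aldehyde, and have 7 to 10 non-hydrogen atoms in all. A barrier counts from the separated molecules; all energies are electronic, at ωB97M-V/def2-TZVP//B3LYP-D3(BJ)/def2-SVP in the gas phase. On the card the middle eight tenths of the barriers run from 19.9 kcal/mol to 29.4 kcal/mol, around a median of 22.3 kcal/mol. Tried on its own members, each left out in turn, the median of the others misses the calculated barrier by 2.8 kcal/mol on the mean; 52% of these estimates lie within two kcal/mol. For this reaction the estimate, the median of the other members, is 22.3 kcal/mol. The barrier from the calculation itself is 21.9 kcal/mol. This barrier lies inside the span in which eight of ten of the card's barriers lie. At 0.4 kcal/mol too high, the estimate's miss is smaller than the card's mean error of 2.8 kcal/mol. At the saddle point, for C1-N2 the card's middle eight tenths run from 1.74 Å to 2.08 Å, the card's estimate is 1.95 Å, the calculated length 1.93 Å; for C8-O5 the card's middle eight tenths run from 2.00 Å to 2.30 Å, the card's estimate is 2.19 Å, the calculated length 2.29 Å. As judged by how far its bonds have changed, the saddle point is early.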